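The question: what does the step `COC[C@@H:3]1[C:6](=O)[CH:2]=[C:4]1C(F)(F)F>>COC/[CH:3]=[C:4](/C(F)(F)F)[CH:2]=[C:6]=O` do to its four-membered ring, and how high is the barrier?

C3 is the one saturated ring carbon, and it bears a hydrogen and the methoxymethyl group. It is also the stereocentre of the reactant. C3 is bonded to C6, the carbonyl carbon of the ring ketone, and to C4, which bears the trifluoromethyl group. C2 carries one hydrogen and is joined to C4 by the ring double bond and to C6 by a single bond. The ring of the reactant thus runs C3, C6, C2, C4 and back to C3, and the compound is a cyclobutenone.

On the product side of the arrow no ring remains. The four carbons now form an open chain that runs C3, C4, C2, C6. C3 keeps its methoxymethyl group and its hydrogen, and C4 keeps the trifluoromethyl group. C6 is doubly bonded to both C2 and its oxygen, so the chain ends in a ketene unit, and the product is a vinylketene. C3 is now a doubly bonded carbon, and the stereocentre of the reactant is gone.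

Comparing the two drawings gives the bookkeeping of the step. One bond breaks and none forms between atoms that were apart. C6-C3 breaks, and this opens the ring. C4-C3 rises to a double bond. C6-C2 rises to a double bond. C2-C4 drops to a single bond. The carbonyl oxygen stays on C6 throughout, and neither substituent leaves its carbon.

Energies are electronic, at B3LYP-D3(BJ)/def2-SVP; the barrier is counted from the minimum at the reactant end of the path; each number in a solvent rests on single points at the gas-phase geometries and is set against the gas phase; 0.5 kcal/mol or less counts as about the same. The calculation gives the ring opening a barrier of 25.7 kcal/mol in the gas phase. For acetonitrile, the conductor-like model raises the barrier by 1.1 kcal/mol; SMD raises it by 1.6 kcal/mol. For toluene, the conductor-like model raises the barrier by 0.6 kcal/mol; SMD raises it by 1.2 kcal/mol. Acetonitrile and toluene leave the barrier about where the other does, 0.5 kcal/mol apart, both in the conductor-like model. By charge is meant the IAO charge. The labelled atoms are C3, C6, C2 and C4, the ring carbons of the drawn reactant, and the bonds that change at them are C6-C3, which breaks, C6-C2 and C4-C3, which rise to double bonds, and C2-C4, which drops to a single bond. The labelled atoms bear 0.19 e more charge, whatever its sign, at the transition state than at the reactant end of the path. Take 100 steps computed alike whose labelled atoms bear over 0.10 e more charge, signs aside, at the transition state: acetonitrile in the conductor-like model lowers the barrier in 64 of them, leaves it about the same in 20 and raises it in 16; this step is among the 16 with the higher barrier; in SMD acetonitrile raises this step's barrier.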